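`[CH2:1]=[CH:5][CH:3]=[CH2:2].C1CC1[CH:9]=[O:6]>>C1CC1[C@H:9]1[CH2:1][CH:5]=[CH:3][CH2:2][O:6]1`

`N#C/[CH:1]=[CH:5]/[CH:3]=[CH2:2].C1CC1[CH:9]=[O:6]>>N#C[C@@H:1]1[CH:5]=[CH:3][CH2:2][O:6][C@H:9]1C1CC1`

One class holds both reactions shown: taken from left to right as drawn, either one is a hetero-Diels-Alder reaction of a diene with a heterodienophile.

The hydrogen member and the cyano member have the same partner on the left-hand side: an aldehyde whose carbonyl carbon C9 carries a cyclopropyl ring and is double-bonded to O6. Beside it stands a four-carbon chain with the double bonds C1-C5 and C3-C2, joined through C5-C3. On the right-hand side of each reaction stands one molecule, with a six-membered ring of C9, C1, C5, C3, C2 and O6. That ring has two bonds that the left-hand side lacks: C1-C9 forms and C2-O6 forms. C1-C5 and C3-C2 each drop to a single bond, and C9-O6 drops to a single bond too. C5-C3 rises to a double bond, the one double bond of the ring. No link between two atoms is gone. The one changed group stands on C1. In the hydrogen member C1 carries a hydrogen there, as a methylene end of the chain; in the cyano member it carries the cyano group. C1 is an atom whose bonds change, so the group sits directly on such an atom on the left-hand side. On the right-hand side it stands on the same atom, now a ring carbon bonded to C9 and C5.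

Only the kind of energy changes; level and medium stay B3LYP-D3(BJ)/def2-SVP and the gas phase; which member has the lower, that is the more negative, reaction energy is said only for differences above 1.0 kcal/mol; a reaction energy is, for both members, the difference between the separate, relaxed molecules of the two sides, left-hand side subtracted from right-hand side; the structures of reactants and products were optimised once, at B3LYP-D3(BJ)/def2-SVP, and their harmonic frequencies come from that level too; free energy is meant at 298.15 K, with each molecule as an ideal gas at 1 atm; where two molecules become one, the free motion of two is traded for vibration in one, and the entropy so lost puts the reaction energy in free energy above the electronic one.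

The hydrogen member's reaction energy in electronic energy amounts to -22.6 kcal/mol, the cyano member's to -19.3 kcal/mol: a difference of 3.3 kcal/mol, and the hydrogen member lies lower.

The reaction energies in free energy are -4.5 kcal/mol (the hydrogen member) and -0.5 kcal/mol (the cyano member); the two differ by 4.0 kcal/mol, with the hydrogen member the lower.

On paper, the cyano member's reaction forwards and the hydrogen member's backwards add up to an exchange, whose energy is the cyano member's reaction energy less the hydrogen member's.

The step from electronic energy to free energy changes the reaction energy of the hydrogen member by +18.1 kcal/mol and that of the cyano member by +18.8 kcal/mol; with its sign, the difference is +3.3 kcal/mol before and +4.0 kcal/mol after the change, 0.7 kcal/mol apart.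

From 470 reactions of this class 479 pairs were formed and counted: 0.3 kcal/mol is the median size of a difference's change, 18.9 kcal/mol that of a reaction energy's shift; in eight pairs out of ten the change is 0.7 kcal/mol or less; 337 pairs can be ranked in electronic energy, and in free energy the ranking is unchanged in 317, reversed in none and lost, as too close, in 20; this pair is part of that count.

In the case of one more pair from this class, the difference in electronic energy is kept as the estimate in free energy, with 0.7 kcal/mol either way covering eight cases out of ten; the lower member stays the lower in 317 of 337 pairs that can be ranked; one reaction energy alone shifts by 18.9 kcal/mol in the median, at least double the 0.3 kcal/mol of a difference; the counts compare one setting with the other and give no verdict on the harmonic treatment.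

In this pair the difference changes by 0.7 kcal/mol, within the rule's 0.7 kcal/mol; the hydrogen member stays the lower member, in electronic energy and in free energy.

How often such an estimate holds was counted on some computed cases of the class; for further cases it may hold less often.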